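`CC(=O)[c:9]1nc[cH:3][n:4][n:1]1.CC(C)C[C:6]#[CH:7]`

C9-C7 and C3-C6 have to form, and C9-N1 and N4-C3 have to break, in the reaction as drawn: `CC(=O)[c:9]1nc[cH:3][n:4][n:1]1.CC(C)C[C:6]#[CH:7]>>CC(=O)[c:9]1nc[cH:3][c:6](CC(C)C)[cH:7]1.[N:4]#[N:1]`. C9 and C3 stand opposite each other in the ring of `CC(=O)[c:9]1nc[cH:3][n:4][n:1]1`, and the alkyne `[CH:7]#[C:6]CC(C)C` brings C6 and C7. N1 and N4 stay bonded to each other and leave as `N#N`. The acetyl group stays on C9, and the side chain of the alkyne stays on C6. The ring of `CC(=O)c1nccnn1` holds six atoms, and the ring of `CC(=O)c1cc(CC(C)C)ccn1` holds six as well.

As drawn, from left to right, this step is a Diels-Alder reaction of a triazine or pyridazine with an alkyne in which dinitrogen leaves in the same kinetic step. From the saddle point the path followed at this level leads down to the aromatic ring and dinitrogen and passes the bicyclic adduct's geometry without stopping at a minimum.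

How high is the saddle point on this path? And which number is meant when someone says "the barrier"?

What follows is electronic energy at ωB97M-V/def2-TZVP on geometries from B3LYP-D3(BJ)/def2-SVP in the gas phase, with each barrier counted from the separated molecules, wherever nothing else is named. The calculation finds a barrier that comes to 21.4 kcal/mol above the separated molecules, in electronic energy at ωB97M-V/def2-TZVP//B3LYP-D3(BJ)/def2-SVP in the gas phase.

What becomes of that barrier when the bare electronic energy gives way to other kinds of energy? Zero-point energy is the vibrational energy that a molecule keeps even in its lowest vibrational state. With that term included, the step shows a barrier that comes to 22.0 kcal/mol above the separated molecules, in electronic energy with zero-point energy at ωB97M-V/def2-TZVP//B3LYP-D3(BJ)/def2-SVP in the gas phase. Enthalpy comes next, with a barrier that comes to 21.5 kcal/mol above the separated molecules, in enthalpy at ωB97M-V/def2-TZVP//B3LYP-D3(BJ)/def2-SVP in the gas phase. Free energy stands behind it, with a barrier that comes to 34.5 kcal/mol above the separated molecules, in free energy (harmonic, 1 atm) at ωB97M-V/def2-TZVP//B3LYP-D3(BJ)/def2-SVP in the gas phase. The treatment of the low modes is the next choice, and it gives a barrier that comes to 35.7 kcal/mol above the separated molecules, in free energy (low modes after Grimme, 1 atm) at ωB97M-V/def2-TZVP//B3LYP-D3(BJ)/def2-SVP in the gas phase. The standard state is the last choice of this kind, with a barrier that comes to 32.6 kcal/mol above the separated molecules, in free energy (harmonic, 1 M) at ωB97M-V/def2-TZVP//B3LYP-D3(BJ)/def2-SVP in the gas phase and a barrier that comes to 33.8 kcal/mol above the separated molecules, in free energy (low modes after Grimme, 1 M) at ωB97M-V/def2-TZVP//B3LYP-D3(BJ)/def2-SVP in the gas phase.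

What happens when the structures stay as they are and only the method behind the energy changes? With the saddle point and the minima on both sides kept as optimised at B3LYP-D3(BJ)/def2-SVP, the barrier in electronic energy above the separated molecules in the gas phase comes to 17.9 kcal/mol at B3LYP-D3(BJ)/def2-SVP, 20.9 kcal/mol at B3LYP-D3(BJ)/def2-TZVP, 21.2 kcal/mol at ωB97X-D/def2-SVP, 24.2 kcal/mol at ωB97X-D/def2-TZVP and 21.4 kcal/mol at ωB97M-V/def2-TZVP. Each alternative also stands as a shift from the geometry's own level. With B3LYP-D3(BJ)/def2-SVP as the reference, B3LYP-D3(BJ)/def2-TZVP//B3LYP-D3(BJ)/def2-SVP gives a barrier, counted from the separated molecules, that is 3.0 kcal/mol higher, in electronic energy in the gas phase. Then, with B3LYP-D3(BJ)/def2-SVP as the reference, ωB97X-D/def2-SVP//B3LYP-D3(BJ)/def2-SVP gives a barrier, counted from the separated molecules, that is 3.3 kcal/mol higher, in electronic energy in the gas phase. Then again, with B3LYP-D3(BJ)/def2-SVP as the reference, ωB97X-D/def2-TZVP//B3LYP-D3(BJ)/def2-SVP gives a barrier, counted from the separated molecules, that is 6.3 kcal/mol higher, in electronic energy in the gas phase.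

What does a surrounding continuum do to the barrier? Two media were tried, each with two models. In the first medium, going from the gas phase to a conductor-like polarizable continuum model of toluene at B3LYP-D3(BJ)/def2-SVP, in electronic energy, raises the barrier, counted from the separated molecules, by 1.7 kcal/mol, and going from the gas phase to the SMD (solvation model based on density) continuum model of toluene at B3LYP-D3(BJ)/def2-SVP, in electronic energy, raises the barrier, counted from the separated molecules, by 3.6 kcal/mol. In the second medium, going from the gas phase to a conductor-like polarizable continuum model of acetonitrile at B3LYP-D3(BJ)/def2-SVP, in electronic energy, raises the barrier, counted from the separated molecules, by 2.9 kcal/mol, and going from the gas phase to the SMD (solvation model based on density) continuum model of acetonitrile at B3LYP-D3(BJ)/def2-SVP, in electronic energy, raises the barrier, counted from the separated molecules, by 4.3 kcal/mol.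

Where does the step lead? The path has a reaction energy of -101.4 kcal/mol between the minima at the two ends of the path, in electronic energy at B3LYP-D3(BJ)/def2-SVP in the gas phase. It also has a reaction energy of -103.5 kcal/mol between the minima at the two ends of the path, in electronic energy at ωB97M-V/def2-TZVP//B3LYP-D3(BJ)/def2-SVP in the gas phase.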